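`c1c(ccc(c1)C1(CCCCC1)CC[C:5](=O)[CH:1]1[CH2:4][CH2:6][N:2]([CH2:7][CH2:3]1)Cc1ccccc1)F`

On the ring nitrogen N2 sits a benzyl group, and on C1, across the ring from it, sits the ketone carbon C5, whose carbon chain runs out to a cyclohexane carrying a fluorophenyl ring. Here is the whole molecule: `c1c(ccc(c1)C1(CCCCC1)CC[C:5](=O)[CH:1]1[CH2:4][CH2:6][N:2]([CH2:7][CH2:3]1)Cc1ccccc1)F`. The part that moves is the ring C3-C7-N2-C6-C4-C1, with both arms riding on it, and C1 holds a hydrogen beside the ketone arm. No bond forms or breaks: this is a piperidine ring moving out of its chair. The drawing leaves several things open. Which way does the C5 arm point from C1? What shape does the ring reach? How deep is the pucker at each point? Does the nitrogen change as the ring moves? What does the step cost? Both geometries and energies are those of OrbMol v2, a neural network potential. Take the arm on C1 first. In the chair, C5 on C1 is equatorial. The ring sets out as a chair and ends as a twist-boat. The potential aims to copy ωB97M-V in def2-TZVPD. In the chair the total pucker of the ring is 0.54 Å, at the top of the barrier 0.51 Å, in the twist-boat 0.76 Å. Now the nitrogen, bonded to C7, C6 and the benzyl carbon. The sum of the three bond angles at N2 moves from about 350° through 350° at the top of the barrier to about 340°. Barriers count from the first minimum, in gas-phase electronic energy. The climb out of the chair costs a 12.2 kcal/mol barrier. A single initial conformer lies behind the barrier. The step ends 4.4 kcal/mol above its start, and the twist-boat sits behind a return barrier of 7.8 kcal/mol. The step stops before the other chair, which was not computed.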